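`C[N+:1](=[CH2:6])[N-:4]C(=O)C(F)(F)F.CC/[CH:8]=[CH:5]/C>>CC[C@@H:8]1[CH2:6][N:1](C)[N:4](C(=O)C(F)(F)F)[C@H:5]1C`

`C[N+:1](=[CH2:6])[N-:4]C(=O)C(F)(F)F.CO/[CH:8]=[CH:5]/C>>CO[C@H:8]1[CH2:6][N:1](C)[N:4](C(=O)C(F)(F)F)[C@@H:5]1C`

The pair shown is made of two reactions of a single class: each time, from left to right as drawn, a 1,3-dipolar cycloaddition of an azomethine imine to an alkene.

One swap separates the two structures: the ethyl member carries an ethyl group on C8 of the alkene, and the methoxy member carries a methoxy group there, attached through its oxygen. The bond changes are the same for both members, so I note them once.

Left-hand side: two separate molecules. One is the azomethine imine, with a methylene end, C6, double-bonded to N1. N1 carries a formal plus charge and a methyl group, and N4 next to it carries a formal minus charge and the trifluoroacetyl group. The other is an open-chain alkene with its double bond between C8 and C5, and C5 bears a methyl group.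

Right-hand side: one molecule, built around a saturated ring of five atoms. Going round, the ring runs C8, C6, N1, N4, C5 and back to C8.

Two bonds are new on the right: C6-C8 and N4-C5. The two double bonds are gone: C6-N1 drops to a single bond, and C8-C5 drops to a single bond. The formal charges on N1 and N4 are gone as well.

Now the swapped group. On the left it sits directly on C8, one of the two alkene carbons and an atom whose bonds change. On the right it is still on C8, now a ring carbon bonded to C6 and C5.

Lower means more negative or less positive, and a lower member is named only where the two differ by more than 1.0 kcal/mol; what is compared throughout is the electronic reaction energy in the gas phase; at neither level is a structure relaxed again: reactants and products stand as optimised at B3LYP-D3(BJ)/def2-SVP; both reaction energies are defined alike: the difference between the separate, relaxed molecules of the two sides, with the left-hand side subtracted.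

The reaction energies at B3LYP/def2-SVP are -36.8 kcal/mol (the ethyl member) and -33.0 kcal/mol (the methoxy member), so that the ethyl member lies 3.8 kcal/mol lower.

Taken at B3LYP-D3(BJ)/def2-SVP, the reaction energy is -46.7 kcal/mol in the ethyl member's case and -41.8 kcal/mol in the methoxy member's; the ethyl member's reaction energy is the lower of the two, by 4.9 kcal/mol.

The methoxy member's reaction energy less the ethyl member's equals the energy of an exchange on paper, in which the methoxy member's reaction runs forwards and the ethyl member's backwards.

Between B3LYP/def2-SVP and B3LYP-D3(BJ)/def2-SVP the shifts in reaction energy are -9.9 kcal/mol for the ethyl member, -8.8 kcal/mol for the methoxy member; the difference reads +3.8 kcal/mol at B3LYP/def2-SVP and +4.9 kcal/mol at B3LYP-D3(BJ)/def2-SVP and so changes by 1.1 kcal/mol.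

In this class, where 288 pairs of 303 reactions are counted, by size, reaction energies shift by 8.4 kcal/mol in the median and differences change by 0.7 kcal/mol; eight in ten differences change by no more than 1.4 kcal/mol; a lower member can be named at B3LYP/def2-SVP in 199 pairs: at B3LYP-D3(BJ)/def2-SVP the same member is lower in 174, the other in 2, and the call is too close in 23; this pair was itself counted for the class.

If a further pair from the class is to be judged, the difference at B3LYP-D3(BJ)/def2-SVP can be put equal to the one at B3LYP/def2-SVP, a rule that is off by 1.4 kcal/mol or less eight times out of ten; in 174 of the 199 ranked pairs the lower member stays the same; single reaction energies are shifted at least twice as much, 8.4 kcal/mol against 0.7 kcal/mol in the median; what is measured is the change of level, not the error of either level.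

Carried over unchanged, this pair's difference would be off by 1.1 kcal/mol, within the 1.4 kcal/mol allowed; the ranking is the same both times: the ethyl member lies lower at B3LYP/def2-SVP and at B3LYP-D3(BJ)/def2-SVP.

How often such an estimate holds was counted on some computed cases of the class; for further cases it may hold less often.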